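`[CH2:5]=[N+:9]=[N-:1].Clc1ccccc1C[C:6]#[CH:4]`

C4 is the terminal alkyne carbon and bears one hydrogen. Its neighbour C6 bears a methylene group, and that methylene is attached to a benzene ring with a chlorine on the adjacent ring carbon. In the diazo partner, C5 is a methylene end joined to N9, and N9 is joined to the terminal nitrogen N1. As drawn, the two partners combine like this: `[CH2:5]=[N+:9]=[N-:1].Clc1ccccc1C[C:6]#[CH:4]>>Clc1ccccc1C[C:6]1=[CH:4][CH2:5][N:9]=[N:1]1`.

As drawn, from left to right, this step is a 1,3-dipolar cycloaddition of a diazo compound to an alkyne.

Which bonds change? Two bonds form, C5-C4 and N1-C6, while C5-N9 drops to a single bond and C4-C6 drops to a double bond. The product holds a ring of five atoms.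

What should the substituent do to the barrier? The forecaster reasoned that the chlorine would be too remote to change the electronic demand. It thought the benzyl group would raise the barrier slightly above that of the parent alkyne. The forecaster pictured both new bonds developing together and expected the distortion of the linear dipole and the alkyne to cost energy.

What should the step release? The forecaster reasoned that a ring with two new sigma bonds should lie below the two reactants. It thought the release should exceed that of an alkene partner because the alkyne would lose a weaker second pi bond.

How high is the saddle point? The setting, unless another is named: electronic energy, ωB97M-V/def2-TZVP//B3LYP-D3(BJ)/def2-SVP, the gas phase, with a barrier measured from the separated molecules. The calculation finds a barrier that comes to 17.2 kcal/mol above the separated molecules, in electronic energy at ωB97M-V/def2-TZVP//B3LYP-D3(BJ)/def2-SVP in the gas phase. The blind forecast of 19.0 kcal/mol for the barrier in electronic energy above the separated molecules at ωB97M-V/def2-TZVP//B3LYP-D3(BJ)/def2-SVP in the gas phase proved 1.8 kcal/mol too high, which counts as a hit.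

What happens to that figure when the kind of energy changes? With zero-point energy, the step shows a barrier that comes to 18.7 kcal/mol above the separated molecules, in electronic energy with zero-point energy at ωB97M-V/def2-TZVP//B3LYP-D3(BJ)/def2-SVP in the gas phase. Enthalpy gives a barrier that comes to 18.1 kcal/mol above the separated molecules, in enthalpy at ωB97M-V/def2-TZVP//B3LYP-D3(BJ)/def2-SVP in the gas phase.

The free energy of activation is the difference in free energy between the saddle point and the starting molecules, the quantity that enters a rate constant. The plain harmonic treatment yields a barrier that comes to 29.4 kcal/mol above the separated molecules, in free energy (harmonic, 1 atm) at ωB97M-V/def2-TZVP//B3LYP-D3(BJ)/def2-SVP in the gas phase. Treating the low modes after Grimme brings a barrier that comes to 30.4 kcal/mol above the separated molecules, in free energy (low modes after Grimme, 1 atm) at ωB97M-V/def2-TZVP//B3LYP-D3(BJ)/def2-SVP in the gas phase. Another standard state gives a barrier that comes to 27.5 kcal/mol above the separated molecules, in free energy (harmonic, 1 M) at ωB97M-V/def2-TZVP//B3LYP-D3(BJ)/def2-SVP in the gas phase. The same change of standard state with the low modes after Grimme yields a barrier that comes to 28.5 kcal/mol above the separated molecules, in free energy (low modes after Grimme, 1 M) at ωB97M-V/def2-TZVP//B3LYP-D3(BJ)/def2-SVP in the gas phase.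

From where is the count made? The two partners also form a complex, the minimum at the reactant end of the path. With that zero, the computed figure is a barrier that comes to 19.7 kcal/mol above the complex of the two partners, in electronic energy at ωB97M-V/def2-TZVP//B3LYP-D3(BJ)/def2-SVP in the gas phase. The free-energy count from there shows a barrier that comes to 22.4 kcal/mol above the complex of the two partners, in free energy (harmonic, 1 M) at ωB97M-V/def2-TZVP//B3LYP-D3(BJ)/def2-SVP in the gas phase.

Where does the step lead? The path ends with a reaction energy of -55.9 kcal/mol between the minima at the two ends of the path, in electronic energy at ωB97M-V/def2-TZVP//B3LYP-D3(BJ)/def2-SVP in the gas phase. The geometry's level has a reaction energy of -52.2 kcal/mol between the minima at the two ends of the path, in electronic energy at B3LYP-D3(BJ)/def2-SVP in the gas phase. The two sides show a reaction energy of -58.0 kcal/mol between the separate, relaxed molecules of the two sides, in electronic energy at ωB97M-V/def2-TZVP//B3LYP-D3(BJ)/def2-SVP in the gas phase. The blind forecast of -55.0 kcal/mol for the reaction energy in electronic energy between the separate, relaxed molecules of the two sides at ωB97M-V/def2-TZVP//B3LYP-D3(BJ)/def2-SVP in the gas phase proved 3.0 kcal/mol too high.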